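Which bonds are made and broken in `C[C:2]1(C)[CH:5]=[C:6](C#N)[CH:7]=[CH:3][S:8]1>>C[C:2](C)=[CH:5]/[C:6](C#N)=[CH:7]\[CH:3]=[S:8]`, and how high is the barrier of this step?

Start with S8-C2, the one bond that has to break; every other change is a change of order between atoms that stay bonded. As drawn, from left to right, this step is a six-electron ring opening of a 2H-thiopyran, in which the bond from sulfur to the saturated ring carbon breaks, to an open-chain thiocarbonyl compound with a cis middle double bond.

The reactant is a six-membered ring with one sulfur atom. The ring runs S8, C2, C5, C6, C7, C3 and back to S8. C2 is the saturated carbon and carries two methyl groups, C6 carries the cyano group, and C5, C7 and C3 carry one hydrogen each. With S8-C2 broken, the bonds along the chain are redrawn: C5-C6 drops to a single bond, C7-C3 drops to a single bond, and C2-C5, C6-C7 and S8-C3 each rise to a double bond. What is new in the product lies at the two ends of the chain: S8 is a thiocarbonyl sulfur bonded to C3 alone, and C2 is an alkene carbon bearing its two methyl groups.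

Gas phase, electronic energies, barriers from the reactant at its lowest located minimum; the geometries come from B3LYP-D3(BJ)/def2-SVP. At B3LYP-D3(BJ)/def2-SVP this step's barrier is 23.4 kcal/mol, at B3LYP-D3(BJ)/def2-TZVP 23.7 kcal/mol: a move by +0.3 kcal/mol. The median move among 290 steps of its class computed alike is +0.3 kcal/mol; eight of ten are found in the span from +0.1 kcal/mol to +0.7 kcal/mol: this step lies inside that span. The class's median move, +0.3 kcal/mol, is slight, and the allowance is what counts; what carries over to a next step computed alike is the barrier at B3LYP-D3(BJ)/def2-SVP plus the class's median, with an allowance of 0.4 kcal/mol, as an estimate of the barrier at B3LYP-D3(BJ)/def2-TZVP: eight of ten or more of the steps counted came within the allowance. If nothing is added, this step's barrier at B3LYP-D3(BJ)/def2-SVP is 0.3 kcal/mol off the one at B3LYP-D3(BJ)/def2-TZVP; after the median is added the sum, 23.7 kcal/mol, stands 0.0 kcal/mol away, within the allowance. This step is one of the 290 steps counted. B3LYP-D3(BJ)/def2-TZVP puts this step's barrier too low: on the same geometries ωB97M-V/def2-TZVP gives 31.9 kcal/mol.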